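A: The step as drawn: `C(NC(c1cc2c(oc1=O)cccc2)=O)Cn1[c:3]c(OC[CH:9]=[CH2:4])c(cc1)=O>>c1(ccn([c:3]2c1OC[CH:9][CH2:4]2)CCNC(c1c(oc2ccccc2c1)=O)=O)=O`. C3 is a ring carbon bonded to the ring nitrogen, and it carries the unpaired electron. Its other ring neighbour bears the ether oxygen of the allyl group, and the next ring atom beyond that is the carbonyl carbon. The ring nitrogen bears the side chain with the amide.

B: And the alkene?

A: C9 is its inner carbon, linked through a methylene group to that oxygen. C4 is the methylene end, with two hydrogens on it, and C3 has no hydrogen as drawn.

B: Which bonds change?

A: C4-C3 forms, and C4-C9 drops to a single bond. In the product the unpaired electron stands on C9, inside the new ring. This is a six-membered ring closure by an aryl radical onto an allyl group.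

B: Then two questions are open. How long is the forming bond at the saddle point, and how far has C4-C9 stretched from the drawn double bond?

A: Take the double bond: the computation shows C4-C9 measuring 1.32 Å at the path's reactant end.

B: And at the transition state?

A: The optimised structure has C4-C3 measuring 2.36 Å at the transition state, and with it C4-C9 at 1.34 Å at the saddle.

B: On the other side of the saddle point?

A: There the ring stands closed, with C4-C3 at 1.51 Å at the path's product end and C4-C9 at 1.48 Å at the path's product end.

B: How high is the climb?

A: For the energies, the scale is gas-phase electronic energy, from the minimum on the reactant side. The origin of structures and energies is OrbMol v2, a neural network potential. The step needs a 4.8 kcal/mol barrier. The path started from one initial conformer.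

B: And where does the step come out?

A: The computation gives a reaction energy of -39.1 kcal/mol, between the path's two minima. The potential was fitted to ωB97M-V/def2-TZVPD.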